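How high is the barrier for this step? I turn to the drawing first.

`C[C:6]([C@H]1C[C@H]2C[C@@H]1[C@H](N=C=S)C2)=[O:9].[FeH2:4]<-1<-2(<-[P:5](CC[NH:8]2CC[P:1]1(c1ccccc1)c1ccccc1)(c1ccccc1)c1ccccc1)<-[C-]#[O+]>>C[C@@H:6]([C@H]1C[C@H]2C[C@@H]1[C@H](N=C=S)C2)[O-:9].[FeH+:4]<-1<-2(<-[C-]#[O+])<-[NH:8](CC[P:5]2(c2ccccc2)c2ccccc2)CC[P:1]1(c1ccccc1)c1ccccc1`

What happens here is the shift of a hydride from a pincer complex of iron to a carbonyl group, as far as the ion pair. At the start the two drawn molecules make up one complex. Both energies and geometries are those of OrbMol v2, a neural network potential. I read the metal now. At the start Fe4 bears carbon monoxide and an amine pincer with two diphenylphosphino arms. Fe4 also carries H4a and H4b, and N8 carries H8. On the other partner, C6 carries O9, a methyl group and a bridged bicyclic ring, and that ring carries an isothiocyanate group. As the drawing has it, C6-H4b forms while Fe4-H4b breaks.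

The forecaster had the drawing, the kind of step, the method and a note on the starting form, but no number. The forecaster reasoned that H4a and H4b sat opposite each other on the metal, each loosening the other, which left H4b unusually rich in electrons, with the amine pincer adding density and the carbon monoxide pulling some back. It took N8-H8 to hold O9 and polarise the carbonyl, keeping the ketone in an outer-sphere approach. It judged the ketone an ordinary aliphatic one, with only mild bulk from the bicyclic group and slight help from the remote isothiocyanate. Separating charge in the gas phase looked costly, so it placed the ion pair above the start, while an alkoxide held tightly by N8-H8 and lying near the cationic iron won much of that cost back. For the barrier it weighed an easy hydride transfer against the price of charge separation and of pyramidalising C6, and it put the saddle point fairly near the product in energy. It judged that the uphill step pointed to a somewhat late transfer, with Fe4-H4b well stretched and C6-H4b still short of a finished bond.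

I turn to the calculation. All three points were computed with paired spins, as a singlet. OrbMol v2 approximates ωB97M-V/def2-TZVPD; a small network trained at this level on similar steps corrected its electronic energies. Zero-point energy is missing from the electronic energies, and a hydrogen moves in this step. Values are gas-phase electronic energy, measured from the starting form. The step passes through a saddle point 6.8 kcal/mol above the start. One arrangement and conformer of the partners was followed, and a lower one is not ruled out. For the barrier the guess stood at 13.0 kcal/mol, 6.2 kcal/mol too high. Counted from the start, the final form is 3.6 kcal/mol higher. On end minus start the forecaster said 6.0 kcal/mol, which is 2.4 kcal/mol too high. That leaves a return barrier of 3.2 kcal/mol.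

I take the moving hydrogen next. C6-H4b is 1.60 Å in the transition structure. The guess of 1.55 Å for C6-H4b in the transition structure proved 0.05 Å too short. Fe4-H4b reads 1.64 Å at the transition state. For Fe4-H4b at the saddle point the guess stood at 1.78 Å, 0.14 Å too long. I look at the carbonyl and the amine. O9-C6 is 1.26 Å at the transition state. At the transition state O9···H8 comes to 1.78 Å, and N8-H8 is 1.03 Å at the transition state. I check the remaining bonds on the metal. At the saddle point Fe4-N8 is 2.07 Å, and Fe4-P1 comes to 2.17 Å at the saddle. Fe4-P5 is 2.20 Å at the saddle point, and Fe4-H4a is 1.54 Å at the transition state. No bond lengths are given for the start and the end, as too few were checked. The ion pair comes last. H8 stays on N8, and at the end it holds O9 in an ion pair, and its own move was not followed. At the end H4b still bridges to Fe4, although the drawing gives no bond. The remaining steps of the cycle were not computed.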